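In `[CH2:2]=[N+:5]=[N-:1].COC(=O)[C:6](OC(C)=O)=[CH2:8]>>COC(=O)[C@@:6]1(OC(C)=O)[CH2:2][N:5]=[N:1][CH2:8]1` two bonds form, C2-C6 and N1-C8, and none breaks. As drawn, a diazo compound of three heavy atoms in a row meets an alkene whose substituted carbon carries a methyl ester group and an acetoxy group. The product is a ring of five atoms that holds a nitrogen-nitrogen double bond between two methylene groups.

In the calculation, at the reactant end of the path the two partners lie side by side in one complex.

Atom by atom, the IAO charge, at B3LYP-D3(BJ)/def2-SVP, in e at the reactant end of the path, then at the transition state, then at the product end: C2 -0.43, -0.27, -0.18; N5 0.23, 0.12, -0.11; N1 -0.15, -0.08, -0.10; C6 0.15, 0.12, 0.14; C8 -0.27, -0.29, -0.19.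

N5 is the middle atom of the diazo compound, drawn with a formal positive charge between the methylene carbon and the terminal nitrogen. For the charges the calculation finds that the largest shift toward negative charge among the labelled atoms on the way to the transition state is N5's: 0.11 e.

C2 is the methylene carbon of the diazo compound, joined to N5 by a drawn double bond. In the computed charges, among the labelled atoms C2 has become more positive by 0.16 e on the way to the transition state, more than any other.

Once more in the order reactant end of the path, transition state, product end, the bonds that change have these Wiberg orders (IAO basis, at B3LYP-D3(BJ)/def2-SVP): C2-C6 0.00, 0.32, 0.96; N1-C8 0.00, 0.36, 1.00; C2-N5 1.47, 1.32, 1.00; C6-C8 1.86, 1.50, 0.97; N5-N1 2.35, 2.26, 1.97.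

The synchronicity at the transition state is 0.97: it is counted only over the bonds that form or break (C2-C6 and N1-C8), not over those that only change their order, and 1 would mean that all of them have gone through the same share of their change in bond order.

C2-C6 joins the diazo methylene carbon to the alkene carbon that bears the ester group and the acetoxy group. In the mode that belongs to the single imaginary frequency of 448i cm-1 at the transition state, C2-C6 has the largest share of the stretching of the two forming bonds: 58%.

Added up over the changing bonds that end at one atom, the Wiberg orders at the reactant end of the path, at the transition state and at the product end come to: N5 (C2-N5 and N5-N1): 3.82, 3.58, 2.97, at the transition state neither lowest nor highest by as much as 0.10; C2 (C2-C6 and C2-N5): 1.47, 1.64, 1.96, at the transition state neither lowest nor highest by as much as 0.10.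

With the reacting atoms in a ring of five atoms, and the carbonyl group of the methyl ester s-cis to the reacting double bond beside it, the transition state stands at a barrier in electronic energy above the separated molecules at ωB97M-V/def2-TZVP//B3LYP-D3(BJ)/def2-SVP in the gas phase that comes to 14.0 kcal/mol.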